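Start with what sits on the reacting atoms. In `C=C[C:4](C(=O)OC)=[N+:7]=[N-:1]` the carbon C4 carries three things: a vinyl group, a methyl ester group and the diazo unit, in which C4 is doubly bonded to N7 and N7 is joined to the terminal nitrogen N1. As drawn, N7 bears the positive formal charge and N1 the negative one. The other partner, `C[C:2]#[C:8]Br`, is an alkyne with a methyl group on C2 and a bromine atom on C8.

The product `C=C[C@@:4]1(C(=O)OC)[N:7]=[N:1][C:8](Br)=[C:2]1C` is a ring of five atoms made up of C4, N7, N1, C8 and C2. Two bonds form: C4-C2 is a new bond, and N1-C8 is a new bond. This pairing puts the methyl-bearing carbon next to the carbon that holds the vinyl and ester groups, and puts the bromine-bearing carbon on nitrogen. Within the drawn structures, C4-N7 drops to a single bond and the triple bond C2-C8 is left as a double bond in the ring. C4 ends up with four different neighbours and is a stereocentre in the product.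

That leaves several questions. How high is the climb? Where on the path does the top lie? How far have the two new bonds come at that point? Do they change in one go or in separate stages?

Some conventions are needed to read what comes next: energies are given in electronic energy at B3LYP-D3(BJ)/def2-SVP in the gas phase, unless something else is named, and a barrier is counted from the complex of the two partners. Also, by bond order is meant the Wiberg bond order in the IAO basis.

On the overall shape, along the path the bonds change in one stage. In the calculation the reacting atoms make a ring of five atoms at the transition state, with the ester carbonyl group s-trans to the reacting C4-N7 double bond. As for its place, the transition state lies at 34% of the stretch of the path in which the bonds change.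

The thing to look at there is the pair of gaps that have to close, carbon to carbon on one side of the ring and nitrogen to carbon on the other. For this point the computed path has the following: 34% into the stretch of the path in which the bonds change, the electronic energy at B3LYP-D3(BJ)/def2-SVP in the gas phase stands at 24.5 kcal/mol above the complex of the two partners; C4-C2 is 2.36 Å long (bond order 0.24), N1-C8 is 2.15 Å long (0.31). Set against the whole course of the bond changes, judged by how far the bond changes have come, the transition state is early. On the two new bonds against each other, at the transition state, N1-C8 and C4-C2 are about equally far along.

The height of this point is the barrier itself, and the optimised structures give a barrier of 24.5 kcal/mol in electronic energy above the complex of the two partners at B3LYP-D3(BJ)/def2-SVP in the gas phase. A second energy evaluation on the same geometries yields a barrier of 27.1 kcal/mol in electronic energy above the complex of the two partners at ωB97M-V/def2-TZVP//B3LYP-D3(BJ)/def2-SVP in the gas phase.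

Now move to the product end of the path and look at the same two contacts again, and at where the energy stands against the starting complex. Close to the end, 98% into the stretch of the path in which the bonds change, the electronic energy at B3LYP-D3(BJ)/def2-SVP in the gas phase stands at 21.7 kcal/mol below the complex of the two partners; C4-C2 is 1.64 Å long (bond order 0.89), N1-C8 is 1.49 Å long (1.03).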